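A student asks: what happens to the barrier of this nitrone cycloaddition when the isopropyl group on the alkyne is replaced by a 3-pyridyl ring?

Let us start patiently with the drawing, before any energy: `c1ccc([N+:7](=[CH2:3])[O-:9])cc1.CC(C)[C:2]#[CH:5]>>CC(C)[C:2]1=[CH:5][CH2:3][N:7](c2ccccc2)[O:9]1`. On the nitrone, N7 carries the phenyl ring and O9, and C3 is a bare methylene end. On the alkyne, C5 carries a hydrogen and C2 carries the isopropyl group. In the second member the alkyne is `[CH:5]#[C:2]c1cccnc1`, with the 3-pyridyl ring on C2 and the nitrone untouched. The group that varies therefore sits directly on an atom that gains a bond. Two bonds form, C3-C5 and O9-C2, and the drawn product has a ring of five atoms. C3-N7 drops to a single bond, and C2-C5 drops from a triple to a double bond.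

What might one say from the structures alone? The forecaster reasoned that the pyridyl ring would lower the empty orbital of the alkyne. It reasoned that the ring nitrogen would pull electron density away and make the alkyne a better partner for the nitrone oxygen. It thought that conjugation with the ring would also stabilize the partial radical and charge character building on C5 and C2. The forecaster expected the saturated isopropyl group to offer no conjugation and a mild inductive release of electrons. The forecaster concluded that the 3-pyridyl member would have the lower barrier, and it guessed a size for the gap.

One convention comes in here: unless something else is named, barriers are counted from the separated molecules and given in electronic energy, in the gas phase, at ωB97M-V/def2-TZVP//B3LYP-D3(BJ)/def2-SVP. The blind forecast that the 3-pyridyl member would have the lower barrier holds: the barrier in electronic energy above the separated molecules at ωB97M-V/def2-TZVP//B3LYP-D3(BJ)/def2-SVP in the gas phase for the isopropyl member, 10.5 kcal/mol, is higher than that for the 3-pyridyl member, 8.5 kcal/mol. On the size of the gap, the blind forecast of 3.0 kcal/mol for the gap by which the 3-pyridyl member would lie below the other, both barriers taken in electronic energy above the separated molecules at ωB97M-V/def2-TZVP//B3LYP-D3(BJ)/def2-SVP in the gas phase, came out 1.0 kcal/mol too large, which counts as a hit. Going from the isopropyl group to the 3-pyridyl ring, the barrier in electronic energy above the separated molecules at ωB97M-V/def2-TZVP//B3LYP-D3(BJ)/def2-SVP in the gas phase of the 3-pyridyl member lies 2.0 kcal/mol below that of the isopropyl member.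

Now let us look inside the two transition states. A word on the quantities used: the bond orders are of Wiberg's kind, in the IAO basis and the charges are IAO charges, at B3LYP-D3(BJ)/def2-SVP. The transition state is early in both members. The questions begin at the two new bonds: O9-C2 forms at the carbon that carries the group, and C3-C5 forms at its neighbour. The two members are about the same in the mean share of their change in bond order that the two forming bonds have made, the charge on C3, the charge on O9 and the synchronicity, all at the transition state.

Next come the two alkyne carbons themselves. At the carbon beside the group, the charge on C5 at the transition state of the isopropyl member, -0.27 e, is more negative than that at the transition state of the 3-pyridyl member, -0.24 e. At the carbon that carries the group, the calculation has C2 with a charge of 0.03 e at the transition state of the isopropyl member, beside C2 with a charge of 0.01 e at the transition state of the 3-pyridyl member.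

Then we can turn to where the step ends, at the two products. Here the reaction energy in electronic energy between the separate, relaxed molecules of the two sides at ωB97M-V/def2-TZVP//B3LYP-D3(BJ)/def2-SVP in the gas phase for the isopropyl member, -55.2 kcal/mol, and that for the 3-pyridyl member, -54.3 kcal/mol, are about the same.

Last, for the level used for the geometries, the barrier in electronic energy above the separated molecules at B3LYP-D3(BJ)/def2-SVP in the gas phase for the isopropyl member, 4.7 kcal/mol, is higher than that for the 3-pyridyl member, 3.1 kcal/mol.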